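What sits on the reacting atoms can be read straight off the drawing: `CC(C)(C)[N:2]=[N+:7]=[N-:4].FC(F)C[C:8]#[CH:3]>>CC(C)(C)[n:2]1[n:7][n:4][c:8](CC(F)F)[cH:3]1`. On the azide, N2 carries a tert-butyl group, while N7 in the middle and N4 at the end of the chain carry no group at all. On the alkyne, C3 is the end carbon and holds a hydrogen. C8 holds a methylene group, and the neighbouring carbon of that chain bears two fluorine atoms. On the right-hand side, N2-C3 and N4-C8 are the two new bonds. They close a five-membered ring of three nitrogens and two carbons, with C3 sitting between the two substituted ring atoms, N2 and C8.

As drawn, from left to right, this step is a 1,3-dipolar cycloaddition of an azide to an alkyne.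

Anyone planning to make this compound has plain questions. How high is the barrier? How much energy separates the two sides? How far do those numbers move when the same structures are scored at another level? I want this one saddle point scored several ways. At the saddle point, the reacting atoms N2, N7, N4, C8 and C3 form a ring of five atoms. That saddle point and the minima on both sides were optimised at B3LYP-D3(BJ)/def2-SVP, and every other level here is a single point on those geometries.

What follows is electronic energy at B3LYP-D3(BJ)/def2-SVP in the gas phase, with each barrier counted from the separated molecules, wherever nothing else is named. For the step itself, the calculation arrives at a barrier of 13.5 kcal/mol in electronic energy above the separated molecules at B3LYP-D3(BJ)/def2-SVP in the gas phase. The two sides of the equation are separated by a reaction energy of -76.4 kcal/mol in electronic energy between the separate, relaxed molecules of the two sides at B3LYP-D3(BJ)/def2-SVP in the gas phase.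

Next comes a level with the same basis set. It gives a barrier of 19.4 kcal/mol in electronic energy above the separated molecules at B3LYP/def2-SVP//B3LYP-D3(BJ)/def2-SVP in the gas phase. Beside it stands a reaction energy of -70.2 kcal/mol in electronic energy between the separate, relaxed molecules of the two sides at B3LYP/def2-SVP//B3LYP-D3(BJ)/def2-SVP in the gas phase. At B3LYP-D3(BJ)/def2-SVP, in electronic energy, the D3(BJ) dispersion term lowers the barrier, counted from the separated molecules, by 5.9 kcal/mol.

Two other basis sets come next. The first of these gives a barrier of 18.7 kcal/mol in electronic energy above the separated molecules at B3LYP/6-31G(d)//B3LYP-D3(BJ)/def2-SVP in the gas phase. For the two sides of the step it has a reaction energy of -71.3 kcal/mol in electronic energy between the separate, relaxed molecules of the two sides at B3LYP/6-31G(d)//B3LYP-D3(BJ)/def2-SVP in the gas phase. With B3LYP-D3(BJ)/def2-SVP as the reference, B3LYP/6-31G(d)//B3LYP-D3(BJ)/def2-SVP gives a barrier, counted from the separated molecules, that is 5.2 kcal/mol higher, in electronic energy in the gas phase.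

The second basis set, with the dispersion term kept on, brings a barrier of 17.5 kcal/mol in electronic energy above the separated molecules at B3LYP-D3(BJ)/def2-TZVP//B3LYP-D3(BJ)/def2-SVP in the gas phase. Its figure for the whole step is a reaction energy of -67.6 kcal/mol in electronic energy between the separate, relaxed molecules of the two sides at B3LYP-D3(BJ)/def2-TZVP//B3LYP-D3(BJ)/def2-SVP in the gas phase. With B3LYP-D3(BJ)/def2-SVP as the reference, B3LYP-D3(BJ)/def2-TZVP//B3LYP-D3(BJ)/def2-SVP gives a barrier, counted from the separated molecules, that is 4.0 kcal/mol higher, in electronic energy in the gas phase.

That leaves two other functionals, each with its own basis set. The first, on the basis set just used, comes out with a barrier of 21.9 kcal/mol in electronic energy above the separated molecules at M06-2X/def2-TZVP//B3LYP-D3(BJ)/def2-SVP in the gas phase. The whole step there carries a reaction energy of -72.7 kcal/mol in electronic energy between the separate, relaxed molecules of the two sides at M06-2X/def2-TZVP//B3LYP-D3(BJ)/def2-SVP in the gas phase. With B3LYP-D3(BJ)/def2-SVP as the reference, M06-2X/def2-TZVP//B3LYP-D3(BJ)/def2-SVP gives a barrier, counted from the separated molecules, that is 8.4 kcal/mol higher, in electronic energy in the gas phase.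

The second goes back to the basis set of the geometry and the dispersion term, and it gives a barrier of 13.4 kcal/mol in electronic energy above the separated molecules at PBE0-D3(BJ)/def2-SVP//B3LYP-D3(BJ)/def2-SVP in the gas phase. Its value for the whole step is a reaction energy of -85.8 kcal/mol in electronic energy between the separate, relaxed molecules of the two sides at PBE0-D3(BJ)/def2-SVP//B3LYP-D3(BJ)/def2-SVP in the gas phase. With B3LYP-D3(BJ)/def2-SVP as the reference, PBE0-D3(BJ)/def2-SVP//B3LYP-D3(BJ)/def2-SVP moves the barrier, counted from the separated molecules, by no more than 0.1 kcal/mol, in electronic energy in the gas phase: the two values count as about the same.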